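`C=CC[N+:6](=[CH2:8])[O-:1].C/[CH:7]=[CH:2]/CO>>C=CC[N:6]1[CH2:8][C@@H:2](CO)[C@H:7](C)[O:1]1`

`C=CC[N+:6](=[CH2:8])[O-:1].CO/[CH:2]=[CH:7]/C>>C=CC[N:6]1[CH2:8][C@H:2](OC)[C@@H:7](C)[O:1]1`

Read from left to right, both reactions drawn here are of one class: each is a 1,3-dipolar cycloaddition of a nitrone to an alkene.

The single change between the two structures stands on C2 of the alkene: the hydroxymethyl member carries a hydroxymethyl group on that carbon, the methoxy member a methoxy group. In the methoxy member an oxygen is bonded directly to C2, with a methyl group on that oxygen. In the hydroxymethyl member a methylene carbon is bonded to C2, and the hydroxyl oxygen hangs on that methylene. The rest is common to both. The other alkene carbon, C7, bears a methyl group, and the alkene is drawn trans. The nitrone is the same molecule in each case: its nitrogen N6 has a positive charge, a double bond to the methylene carbon C8, a single bond to the negatively charged oxygen O1, and an allyl group. Two new bonds form, C8-C2 and O1-C7, and no bond breaks as drawn. C8-N6 drops to a single bond, and C2-C7 drops to a single bond. The changed group thus sits directly on an atom that gains a bond. Each product is a neutral ring of five atoms, in the order N6, C8, C2, C7, O1, with O1 bonded to N6 and the allyl group on N6.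

No lower barrier is named where the two lie within 1.0 kcal/mol; each structure is the one optimised at B3LYP-D3(BJ)/def2-SVP, whatever the level of its energy; the numbers compared are electronic energies in the gas phase; for either member a barrier is the height above the separated molecules. For the hydroxymethyl member the barrier at B3LYP/def2-SVP is 14.1 kcal/mol, for the methoxy member it is 17.9 kcal/mol; between the two lies a gap of 3.8 kcal/mol, the hydroxymethyl member being the lower. The hydroxymethyl member comes to a barrier of 4.6 kcal/mol at B3LYP-D3(BJ)/def2-SVP, the methoxy member to one of 9.2 kcal/mol: the hydroxymethyl member has the lower one, by 4.6 kcal/mol. The barriers move by -9.5 kcal/mol for the hydroxymethyl member and by -8.7 kcal/mol for the methoxy member between B3LYP/def2-SVP and B3LYP-D3(BJ)/def2-SVP; taken as the methoxy member's barrier less the hydroxymethyl member's, the gap is +3.8 kcal/mol at B3LYP/def2-SVP and +4.6 kcal/mol at B3LYP-D3(BJ)/def2-SVP, a move of 0.8 kcal/mol. Across 161 counted pairs of 208 reactions in this class, a barrier's move has a median size of 8.5 kcal/mol, a gap's move one of 0.6 kcal/mol, and eight of ten gaps move by no more than 1.1 kcal/mol; the order that is called at B3LYP/def2-SVP, in 95 pairs, stands at B3LYP-D3(BJ)/def2-SVP in 84, is turned round in none and is too close to call in 11; this pair is one of those counted. For a further pair of this class, carry the gap over from B3LYP/def2-SVP to B3LYP-D3(BJ)/def2-SVP unchanged and allow 1.1 kcal/mol, which covers eight cases of ten; against a gap's 0.6 kcal/mol, a barrier's own median move is 8.5 kcal/mol: twice as much or more; these numbers leave aside how near either level comes to the truth. Worked on this pair: a move of 0.8 kcal/mol, within the 1.1 kcal/mol that eight of ten keep; the order of the two holds, with the hydroxymethyl member the lower at B3LYP/def2-SVP as at B3LYP-D3(BJ)/def2-SVP.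

How often such an estimate holds was counted on some computed cases of the class; for further cases it may hold less often.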